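`CC(=O)[CH:8]=[N+:5]=[N-:6].CO[C:7](C)=[CH2:4]`

An acetyl group sits on C8 of `CC(=O)[CH:8]=[N+:5]=[N-:6]`, and C8 carries one hydrogen as well. N5 is bonded to C8, and N6 stands at the end of the chain. In `CO[C:7](C)=[CH2:4]` a methoxy group and a methyl group sit on C7, while C4 is a methylene end with two hydrogens. As drawn, the two molecules combine into one: `CC(=O)[CH:8]=[N+:5]=[N-:6].CO[C:7](C)=[CH2:4]>>CO[C@:7]1(C)[C@H:8](C(C)=O)[N:5]=[N:6][CH2:4]1`.

The step drawn here, read from left to right, is a 1,3-dipolar cycloaddition of a diazo compound to an alkene.

Which atoms carry formal charges? In the diazo compound N5 carries a positive charge and N6 a negative one. The alkene carries none.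

Which bonds form? Two do. C8-C7 forms between the carbon with the acetyl group and the carbon with the methoxy and methyl groups. N6-C4 forms between the terminal nitrogen and the methylene end.

Which drawn bonds change their order? C8-N5 drops to a single bond, and C7-C4 drops to a single bond. N5-N6 is drawn as a double bond on both sides of the arrow.

What stays as it was? The acetyl group, the methoxy group and the methyl group on C7 keep their own bonds as drawn, and no atom leaves.

What shape do the reacting atoms take at the transition state? C8, N5, N6, C4 and C7 form a ring of five atoms there, and the carbonyl of the acetyl group lies s-cis to the reacting C8-N5 bond.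

What is new in the product? `CO[C@@:7]1(C)[CH2:4][N:6]=[N:5][C@H:8]1C(C)=O` holds a new five-membered ring, with the nitrogen-nitrogen double bond inside it and no formal charges. C7 and C8 are now stereocentres as drawn, and C4 is a ring methylene.

Both barriers count from the separated molecules, at B3LYP-D3(BJ)/def2-SVP in the gas phase, with geometries and harmonic frequencies of that level; in this class two molecules meet at the saddle point. Vibrations keep half a quantum each even at absolute zero: the zero-point energy; its change on the way to the saddle point goes into the barrier. The barrier goes from 20.4 kcal/mol in electronic energy to 21.9 kcal/mol with zero-point energy: by +1.5 kcal/mol. Over 641 counted reactions of the class: a median of +1.6 kcal/mol, +1.2 kcal/mol to +2.0 kcal/mol for four in five. Among these reactions a correction of +1.6 kcal/mol brought the electronic barrier to the one with zero-point energy, within a margin of 0.4 kcal/mol, in at least four cases in five. 20.4 kcal/mol plus 1.6 kcal/mol makes 22.0 kcal/mol; computed: 21.9 kcal/mol; the gap, 0.1 kcal/mol, lies inside the margin.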